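What has to change in `[OH+]=C([C:3](Cl)=[CH2:6])/[CH:2]=[CH:8]/c1ccccc1>>OC1=[CH:2][C@@H:8](c2ccccc2)[CH2:6][C+:3]1Cl`, bond by bond, and what barrier belongs to that change?

Start with the bonds. One bond has to be made, C6-C8, and none has to be broken outright. C6-C3 drops to a single bond, and C2-C8 drops to a single bond as well.

The step drawn here, read from left to right, is a Nazarov cyclisation.

Now look at the reactant as drawn. It is an open-chain cation with five carbons in a row: C6, C3, an unlabelled central carbon, C2 and C8. The central carbon is double-bonded to an oxygen, and that oxygen holds one hydrogen and the formal positive charge. On one side of the central carbon stands C3, which bears a chlorine atom and is double-bonded to C6, a methylene end. On the other side stands C2, which bears one hydrogen and is double-bonded to C8. C8 bears one hydrogen and a phenyl group. The two ends of the chain are C6 and C8, and these are the atoms that become bonded to each other. No atom leaves in this step.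

The product has a new five-membered ring, closed by the new bond C6-C8. C8 is now a drawn stereocentre that bears the phenyl group and one hydrogen, and C6 is a ring methylene. C2 holds a double bond to the carbon that carries a neutral hydroxy group. C3 keeps its chlorine atom and now bears the formal positive charge.

Barriers from the reactant at its lowest located minimum, in electronic energy, in the gas phase, on geometries optimised at B3LYP-D3(BJ)/def2-SVP.

-1.8 kcal/mol: by so much this step's barrier moves from B3LYP/def2-SVP, 26.5 kcal/mol, to B3LYP-D3(BJ)/def2-SVP, 24.7 kcal/mol.

That move has a median of -1.5 kcal/mol in its class (130 steps computed alike) and runs from -2.3 kcal/mol to -0.6 kcal/mol in eight of ten: this step lies inside that span.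

For a next step of this class computed alike: add the class's median to the barrier at B3LYP/def2-SVP and allow for 0.9 kcal/mol: in eight of ten or more of these steps the sum lay that near the barrier at B3LYP-D3(BJ)/def2-SVP.

For this step too the sum came within the allowance: 25.0 kcal/mol, 0.3 kcal/mol from its barrier at B3LYP-D3(BJ)/def2-SVP; taken as it is, the barrier at B3LYP/def2-SVP misses that at B3LYP-D3(BJ)/def2-SVP by 1.8 kcal/mol; this step is itself among the 130 steps counted.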